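The reactant `C1C[O:4][CH2:6][CH2:7]O1` is a six-membered ring holding two oxygen atoms and four methylene groups. C6 is one of these methylene carbons. It is bonded to the ring oxygen O4, to the neighbouring carbon C7 and to the hydrogen H6. C7 in turn is bonded to the other ring oxygen.

The product `C(C[O+:4]=[CH-:6])O[CH3:7]` is an open chain. Reading the two drawings side by side, C6-C7 breaks and the ring is thereby opened. C6-H6 breaks as well, and C7-H6 forms, so that C7 ends as a methyl group on its oxygen. C6 keeps one hydrogen and its link to O4, and the drawing gives O4 a positive and C6 a negative formal charge. At the transition state C6, C7 and H6 form a three-membered ring, while O4-C6 lies outside it.

Several things are open. Does the path have an intermediate? Where on it does the transition state lie? How do the carbon-carbon bond and the two bonds to H6 stand at different places along the way? How high is the barrier?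

Two conventions come in here: by bond order is meant the Wiberg bond order in the IAO basis, and energies are given in electronic energy at B3LYP-D3(BJ)/def2-SVP in the gas phase, unless something else is named, and a barrier is counted from the minimum at the reactant end of the path.

On the question of an intermediate, the path runs in one stage.

Now the walk from the reactant end. The thing to look at is the distance between the two carbons, and beside it the place of H6 between them. According to the calculation, 23% into the stretch of the path in which the bonds change, the electronic energy at B3LYP-D3(BJ)/def2-SVP in the gas phase stands at 73.9 kcal/mol above the minimum at the reactant end of the path; C7-H6 is 1.91 Å long (bond order 0.03), C6-H6 is 1.10 Å long (0.91), C6-C7 is 2.26 Å long (0.75).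

Where does the top of the path come? In the computed path the transition state lies at 43% of the stretch of the path in which the bonds change, and judged by how far the bond changes have come, the transition state is early.

Which of the two breaking bonds has come further there? The bond orders say that at the transition state, C6-C7 is further along than C6-H6.

How high is that top? The climb comes out as a barrier in electronic energy above the minimum at the reactant end of the path at B3LYP-D3(BJ)/def2-SVP in the gas phase that comes to 87.3 kcal/mol. A single-point energy on the same geometries yields a barrier in electronic energy above the minimum at the reactant end of the path at ωB97M-V/def2-TZVP//B3LYP-D3(BJ)/def2-SVP in the gas phase that comes to 92.9 kcal/mol.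

What remains is the product side of the path. There the hydrogen H6 is the atom to watch, along with the gap between C6 and C7 in the opening chain. The calculation finds that 75% into the stretch of the path in which the bonds change, the electronic energy at B3LYP-D3(BJ)/def2-SVP in the gas phase stands at 77.8 kcal/mol above the minimum at the reactant end of the path; C7-H6 is 1.12 Å long (bond order 0.81), C6-H6 is 1.69 Å long (0.14), C6-C7 is 2.54 Å long (0.14).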